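At the top of the climb in this step, which of the new bonds has come further? Look at the drawing with me: `C[N:8]=[C:2]=Nc1ccccc1F.C[C:3](=[O:7])[OH:9]>>C[NH:8]/[C:2](=N/c1ccccc1F)[O:7][C:3](C)=[O:9]`. As drawn, from left to right, this step is an addition of a carboxylic acid to a carbodiimide over a ring of six, giving the O-acylisourea. Partner A is `C[N:8]=[C:2]=Nc1ccccc1F`, which bears C2 and N8, and partner B is `C[C:3](=[O:7])[OH:9]`, which bears C3, H9, O7 and O9.

Now read the atoms. What does partner A offer? C2 sits between two nitrogens, with a double bond to each as drawn. N8 carries a methyl group, and the other nitrogen carries a fluorinated benzene ring. And partner B? C3 carries a methyl group, a double bond to O7 and a single bond to O9, and O9 holds H9.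

Which bonds have to change? N8-H9 forms, C2-O7 forms, and O9-H9 breaks. In the drawn product N8-C2 drops to a single bond, O7-C3 drops to a single bond, and C3-O9 rises to a double bond. The other nitrogen keeps its double bond to C2 and its ring. Notice the layout: O7 and O9 both stand on C3, and N8 is bonded directly to C2, so partner B reaches partner A at two neighbouring atoms.

That leaves you with open questions. Does the path stop at an intermediate on the way? The path runs in one stage. What, then, does the saddle point look like? The optimised structure has N8-H9 at 1.21 Å and C2-O7 at 2.08 Å and O9-H9 at 1.28 Å at the transition state. It carries a single imaginary frequency of 823i cm-1. For scale, take O9-H9 at 1.00 Å at the reactant end of the path, then N8-H9 at 1.02 Å at the product end of the path and C2-O7 at 1.40 Å.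

How far has each bond come? For that question, by bond order is meant the Wiberg bond order in the IAO basis, by charge the IAO charge, at B3LYP-D3(BJ)/def2-SVP. What of H9 itself, passing from O9 to N8? O9-H9 has made 54% of its change in bond order at the transition state. N8-H9 has made 54% of its change in bond order. O9-H9 and N8-H9 are about equally far along at the transition state, and along the path O9-H9 and N8-H9 change together. And O7, on its way to C2? C2-O7 has made 25% of its change in bond order at the transition state. And the opening question? At the transition state, N8-H9 is further along than C2-O7. The bond order of C2-O7 at the transition state, 0.24, is smaller than that of N8-H9, 0.51. Where does that place the saddle point between the two ends? On average the three forming and breaking bonds stand at 45% of their change in bond order at the transition state, and the transition state is central.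

Who gives electrons to whom? Partner A has given up 0.17 e of charge at the transition state, and partner B has taken up 0.17 e of charge at the transition state. The frontier orbitals of the separate molecules offer a comparison: the gap from the HOMO of partner A to the LUMO of partner B at B3LYP-D3(BJ)/def2-SVP, 6.3 eV, is smaller than the gap from the HOMO of partner B to the LUMO of partner A at B3LYP-D3(BJ)/def2-SVP, 6.7 eV.

How high is the climb? For the energies, the level is ωB97M-V/def2-TZVP//B3LYP-D3(BJ)/def2-SVP in the gas phase, the energies are given in electronic energy with zero-point energy and a barrier is counted from the complex of the two partners, unless something else is named. The calculation gives a barrier of 14.8 kcal/mol at ωB97M-V/def2-TZVP//B3LYP-D3(BJ)/def2-SVP in the gas phase, in electronic energy with zero-point energy, above the complex of the two partners. What does it cost to bend each partner into shape? The electronic distortion energy of partner A at B3LYP-D3(BJ)/def2-SVP in the gas phase, 19.1 kcal/mol, is smaller than that of partner B, 32.6 kcal/mol. Set against that stands the attraction of the two bent partners: the 19.1 kcal/mol of electronic energy to distort partner A, the 32.6 kcal/mol of electronic energy to distort partner B and the electronic interaction energy of -48.0 kcal/mol between them add up to the barrier of 3.7 kcal/mol in electronic energy above the separated molecules at B3LYP-D3(BJ)/def2-SVP in the gas phase.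

Where does the step end? It comes out with a -9.3 kcal/mol reaction energy at ωB97M-V/def2-TZVP//B3LYP-D3(BJ)/def2-SVP in the gas phase, in electronic energy with zero-point energy, between the minima at the two ends of the path.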